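In `[CH2:5]=[S+:3][O-:6].C[C:1](C)=[CH:7]C(F)(F)F>>C[C:1]1(C)[CH2:5][S:3][O:6][C@H:7]1C(F)(F)F` the bonds to be made are C5-C1 and O6-C7, and as drawn no bond breaks outright. As drawn, from left to right, this step is a 1,3-dipolar cycloaddition of a sulfine (a thiocarbonyl oxide) to an alkene. The sulfine `[CH2:5]=[S+:3][O-:6]` is a chain of three heavy atoms: the methylene carbon C5, the sulfur S3 and the oxygen O6. C5 carries two hydrogens and is double-bonded to S3. S3 bears a formal positive charge, and O6, joined to S3 by a single bond, bears a formal negative charge. The alkene `C[C:1](C)=[CH:7]C(F)(F)F` has three substituents on its double bond, C1-C7, and its two ends differ. C1 carries two methyl groups and no hydrogen. C7 carries one hydrogen and a trifluoromethyl group. The two ends of the sulfine chain are the atoms that pick up new partners: C5 joins C1, the end with the two methyl groups, and O6 joins C7, the end with the trifluoromethyl group. C5-S3 drops to a single bond, and C1-C7 drops to a single bond. S3-O6 is drawn as a single bond on both sides of the arrow. S3 takes part in neither new bond and stays between C5 and O6. At the saddle point the reacting atoms form a ring of five atoms, and the shape is endo. The product `C[C:1]1(C)[CH2:5][S:3][O:6][C@H:7]1C(F)(F)F` is a neutral five-membered ring with sulfur and oxygen side by side. C1 is now a quaternary carbon with its two methyl groups, and C7, with its hydrogen and trifluoromethyl group, is a stereocentre as drawn. S3 and O6 carry no formal charge. Gas phase, electronic energies, barriers from the separated molecules; the geometries come from B3LYP-D3(BJ)/def2-SVP. The barrier of this step: 12.3 kcal/mol at B3LYP-D3(BJ)/def2-SVP; 22.3 kcal/mol at B3LYP-D3(BJ)/def2-TZVP; the move, +10.0 kcal/mol. For that change the class's median is +9.3 kcal/mol over 435 steps computed alike; eight of ten lie between +7.8 kcal/mol and +11.0 kcal/mol; this step lies inside that span. In eight of ten or more of these steps the class's median, added to the barrier at B3LYP-D3(BJ)/def2-SVP, gave the barrier at B3LYP-D3(BJ)/def2-TZVP to within 1.7 kcal/mol: on a next step of the class computed alike allow for that much. For this step the sum is 21.6 kcal/mol and the barrier at B3LYP-D3(BJ)/def2-TZVP 22.3 kcal/mol: 0.7 kcal/mol apart, within the allowance; with nothing added the two barriers lie 10.0 kcal/mol apart; this step is one of the 435 steps counted.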